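Start with the drawn reaction, `FC(F)(F)c1cccc(C[S:9][O:2][CH2:1][C:4]#[CH:7])c1>>FC(F)(F)c1cccc(C[S@@:9]([CH:7]=[C:4]=[CH2:1])=[O:2])c1`. S9 carries a benzylic methylene on one side and O2 on the other. O2 is tied to C1, the methylene end of a propargyl chain, and the chain ends in the triple bond between C4 and C7. In this step C7-S9 forms and C1-O2 breaks, and the reacting atoms form a ring of five atoms at the transition state. The drawn product has an allene across C7, C4 and C1, and a double bond between S9 and O2.

The second substrate, `[CH:7]#[C:4][CH2:1][O:2][S:9]Cc1ccccc1F`, has the same chain on the same sulfur. The one change lies on the aromatic ring of the benzyl group. The 3-(trifluoromethyl)phenyl member has a trifluoromethyl group meta to the benzylic carbon, and the 2-fluorophenyl member has a fluorine ortho to it. Neither group sits on a reacting atom or next to one, and the benzylic carbon stands between each ring and S9.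

The forecaster reasoned that both groups withdraw electrons through the bonds. It reasoned that sulfur should take on positive character on its way to the sulfoxide. A withdrawing benzyl group should then disfavour the transition state slightly. The forecaster judged that the closeness of the ortho fluorine and the stronger pull of the meta trifluoromethyl group would roughly cancel. The forecaster concluded that the two barriers would come out about the same.

Unless something else is named, an energy here is an electronic energy at ωB97M-V/def2-TZVP on geometries from B3LYP-D3(BJ)/def2-SVP in the gas phase, and a barrier is counted from the reactant at its lowest located minimum. The blind forecast that the two barriers would come out about the same does not hold: the barrier in electronic energy above the reactant at its lowest located minimum at ωB97M-V/def2-TZVP//B3LYP-D3(BJ)/def2-SVP in the gas phase for the 3-(trifluoromethyl)phenyl member, 24.2 kcal/mol, is higher than that for the 2-fluorophenyl member, 22.8 kcal/mol. On the size of the gap, the blind forecast of 0.4 kcal/mol for the gap between the two barriers in electronic energy above the reactant at its lowest located minimum at ωB97M-V/def2-TZVP//B3LYP-D3(BJ)/def2-SVP in the gas phase came out 1.0 kcal/mol too small. In the calculation, the barrier in electronic energy above the reactant at its lowest located minimum at ωB97M-V/def2-TZVP//B3LYP-D3(BJ)/def2-SVP in the gas phase of the 2-fluorophenyl member lies 1.4 kcal/mol below that of the 3-(trifluoromethyl)phenyl member.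

Now the two transition states. The change sits on the benzyl group at S9. The next bond to ask about is C7-S9, and then C1-O2. Bond orders are Wiberg bond orders in the IAO basis, at B3LYP-D3(BJ)/def2-SVP. Bond by bond, the two members are about the same in the C7-S9 distance, the C1-O2 distance, the share of its change in bond order that C7-S9 has made and the share of its change in bond order that C1-O2 has made, all at the transition state. Inside each member, C1-O2 and C7-S9 are about equally far along at the transition state of the 3-(trifluoromethyl)phenyl member, and C1-O2 and C7-S9 are about equally far along at the transition state of the 2-fluorophenyl member. As for its place on the path, the transition state is central in both members.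

Both steps end at the allene on sulfur, `C=C=C[S@@](=O)Cc1cccc(C(F)(F)F)c1` and `C=C=C[S@@](=O)Cc1ccccc1F`. Over the whole step, the reaction energy in electronic energy between the separate, relaxed molecules of the two sides at ωB97M-V/def2-TZVP//B3LYP-D3(BJ)/def2-SVP in the gas phase for the 3-(trifluoromethyl)phenyl member, -4.9 kcal/mol, and that for the 2-fluorophenyl member, -5.6 kcal/mol, are about the same. Back at the level of the geometries, the barrier in electronic energy above the reactant at its lowest located minimum at B3LYP-D3(BJ)/def2-SVP in the gas phase for the 3-(trifluoromethyl)phenyl member, 22.0 kcal/mol, is higher than that for the 2-fluorophenyl member, 20.2 kcal/mol.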